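`CC[N+:9](=[CH2:3])[O-:7].N#Cc1cccc([C:6]#[CH:1])c1`

Let us look at the ring of five atoms in which the bonds change: C3, N9, O7, C1 and C6. Here is the step as drawn: `CC[N+:9](=[CH2:3])[O-:7].N#Cc1cccc([C:6]#[CH:1])c1>>CC[N:9]1[CH2:3][C:6](c2cccc(C#N)c2)=[CH:1][O:7]1`. The step drawn here, read from left to right, is a 1,3-dipolar cycloaddition of a nitrone to an alkyne. On the left, C3 is a methylene end joined to N9 by a double bond, and N9 carries an ethyl group and O7. On the right, C6 carries the benzene ring with its cyano group, and C1 is the terminal carbon of the triple bond. Two bonds form, C3-C6 and O7-C1. C3-N9 drops to a single bond. The drawn product keeps a double bond between C6 and C1, inside a ring that now closes through N9 and O7.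

How high is the saddle point that lies between these two structures? And when we quote its height, which kind of energy do we mean, and counted from where? Let us fix our convention: energies are given in electronic energy at ωB97M-V/def2-TZVP//B3LYP-D3(BJ)/def2-SVP in the gas phase and a barrier is counted from the separated molecules, unless something else is named. The saddle point of this step has a barrier that comes to 13.1 kcal/mol in electronic energy above the separated molecules at ωB97M-V/def2-TZVP//B3LYP-D3(BJ)/def2-SVP in the gas phase.

Now we walk through the kinds of energy, one at a time. Zero-point energy is the vibrational energy that a molecule keeps even in its lowest quantum state. With that term included, we write a barrier that comes to 14.2 kcal/mol in electronic energy with zero-point energy above the separated molecules at ωB97M-V/def2-TZVP//B3LYP-D3(BJ)/def2-SVP in the gas phase. Enthalpy comes next, and the calculation has a barrier that comes to 13.8 kcal/mol in enthalpy above the separated molecules at ωB97M-V/def2-TZVP//B3LYP-D3(BJ)/def2-SVP in the gas phase. Turning to free energy, we reach a barrier that comes to 25.9 kcal/mol in free energy (harmonic, 1 atm) above the separated molecules at ωB97M-V/def2-TZVP//B3LYP-D3(BJ)/def2-SVP in the gas phase. A change of standard state brings us to a barrier that comes to 24.0 kcal/mol in free energy (harmonic, 1 M) above the separated molecules at ωB97M-V/def2-TZVP//B3LYP-D3(BJ)/def2-SVP in the gas phase. The treatment of low modes is the next thing on the board, and it gives a barrier that comes to 27.4 kcal/mol in free energy (low modes after Grimme, 1 atm) above the separated molecules at ωB97M-V/def2-TZVP//B3LYP-D3(BJ)/def2-SVP in the gas phase. With that treatment and the other standard state, we have a barrier that comes to 25.6 kcal/mol in free energy (low modes after Grimme, 1 M) above the separated molecules at ωB97M-V/def2-TZVP//B3LYP-D3(BJ)/def2-SVP in the gas phase.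

What about the starting point? A second count of the same saddle point gives us a barrier that comes to 17.8 kcal/mol in electronic energy above the complex of the two partners at ωB97M-V/def2-TZVP//B3LYP-D3(BJ)/def2-SVP in the gas phase. The free energy from the same complex shows a barrier that comes to 20.7 kcal/mol in free energy (harmonic, 1 M) above the complex of the two partners at ωB97M-V/def2-TZVP//B3LYP-D3(BJ)/def2-SVP in the gas phase.

How far apart do the two zeros lie? Counted from the complex of the two partners the barrier in electronic energy at B3LYP-D3(BJ)/def2-SVP in the gas phase is 6.3 kcal/mol higher than counted from the separated molecules. The depth of the complex is no sharp number here: in a double-zeta basis close partners borrow each other's basis functions, and that lowers both the complex and the transition state by a few kcal/mol against the separated molecules.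

Where does the step lead? The path closes with a -44.6 kcal/mol reaction energy in electronic energy between the minima at the two ends of the path at B3LYP-D3(BJ)/def2-SVP in the gas phase. The same path shows a -45.3 kcal/mol reaction energy in electronic energy between the minima at the two ends of the path at ωB97M-V/def2-TZVP//B3LYP-D3(BJ)/def2-SVP in the gas phase.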